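Put yourself where the forecaster stood. It could see the structures, the bonds that change, the level and the medium, and it could see no number of the calculation. Here is the drawing it worked from: `C1CC12[CH:2]=[CH:6][CH:7]=[CH:1]2.C/[N:3]=[CH:8]/c1ccoc1>>C[N:3]1[C@@H:1]2C3(CC3)[C@@H:2]([CH:6]=[CH:7]2)[C@H:8]1c1ccoc1`.

As drawn, from left to right, this step is a hetero-Diels-Alder reaction of a diene with a heterodienophile.

Partner A is `[CH:6]1=[CH:2]C2([CH:1]=[CH:7]1)CC2`, which bears C1, C2, C6 and C7, and partner B is `C/[N:3]=[CH:8]/c1ccoc1`, which bears N3 and C8.

Read the drawing with me. Partner A is a five-membered ring whose one saturated carbon is shared with a three-membered ring. C1 and C2 are both joined to that shared carbon, and they are the two ends of the diene, with C6 and C7 between them. Partner B has a methyl group on N3 and a furan ring on C8. What has to happen? Two bonds form, C2-C8 and C1-N3. C6-C7 gains double-bond character, while C2-C6 and C7-C1 each drop to a single bond. C8-N3 also drops to a single bond.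

What would you reason from this? The forecaster reasoned that C8 was the more electrophilic end of the imine and that the diene terminus was nucleophilic. It expected C2-C8 to be the shorter forming bond at the transition state, with C1-N3 staying longer. The forecaster thought that the nitrogen lone pair and the methyl group would make N3 less eager to bond to C1. It reasoned that a neutral imine would be a sluggish partner, since no strongly withdrawing group activated its carbon-nitrogen double bond. It expected the barrier to carry that sluggishness. The forecaster pictured a central transition state.

Now turn to the calculation. The transition state here is the endo one, and its reacting atoms form a ring of six. How long is the carbon-carbon contact? The optimised structure has C2-C8 measuring 2.51 Å at the transition state. The forecast of 2.15 Å for C2-C8 came out 0.36 Å too short. And the contact to nitrogen? At that same saddle point you find C1-N3 measuring 1.80 Å. The forecast of 2.45 Å for C1-N3 came out 0.65 Å too long. How much further do the two contacts have to travel? Compare the finished molecule, with C2-C8 measuring 1.57 Å at the product end of the path and C1-N3 measuring 1.50 Å.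

Lengths alone leave open how far each bond has come, and for that you need bond orders. One definition comes in here: bond orders are Wiberg bond orders in the IAO basis and charges are IAO charges, at B3LYP-D3(BJ)/def2-SVP. The saddle point carries C2-C8 with a bond order of 0.28 at the transition state and C1-N3 with a bond order of 0.60. C2-C8 stands at 29% of its change in bond order, and C1-N3 stands at 63% of its change in bond order. On average the two forming bonds stand at 46% of their change in bond order. For the balance between the two you have a synchronicity of 0.64 at the transition state. The blind forecast that the transition state would be central holds: this is a central transition state. As for the sequence, along the path C2-C8 lags behind C1-N3. Along the path the bonds change in one stage.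

What about the bonds that were already there? The ring of partner A carries C6-C7 with a bond order of 1.47 at the transition state, C2-C6 with a bond order of 1.42 and C7-C1 with a bond order of 1.25. On partner B you read C8-N3 with a bond order of 1.36.

Next, look at the frontier orbitals of the two molecules. Partner A has the HOMO of partner A at -5.8 eV at B3LYP-D3(BJ)/def2-SVP and the LUMO of partner A at -0.6 eV at B3LYP-D3(BJ)/def2-SVP. Partner B has the HOMO of partner B at -6.3 eV at B3LYP-D3(BJ)/def2-SVP and the LUMO of partner B at -1.0 eV at B3LYP-D3(BJ)/def2-SVP. Which pairing is the closer one? The gap from the HOMO of partner B to the LUMO of partner A at B3LYP-D3(BJ)/def2-SVP, 5.7 eV, is larger than the gap from the HOMO of partner A to the LUMO of partner B at B3LYP-D3(BJ)/def2-SVP, 4.9 eV.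

Now we come to energies, and they need a convention: here the level is PBE0-D3(BJ)/def2-TZVP//B3LYP-D3(BJ)/def2-SVP in the gas phase, energies are told in electronic energy and a barrier is measured from the separated molecules, save where something else is named. Where does the path end? The two sides are separated by a reaction energy of -10.5 kcal/mol between the separate, relaxed molecules of the two sides, in electronic energy at PBE0-D3(BJ)/def2-TZVP//B3LYP-D3(BJ)/def2-SVP in the gas phase. What does it take to reach the saddle point? Each partner pays for its new shape, and the electronic distortion energy of partner B at B3LYP-D3(BJ)/def2-SVP in the gas phase, 12.6 kcal/mol, is smaller than that of partner A, 26.5 kcal/mol. The balance sheet runs like this: the 26.5 kcal/mol of electronic energy to distort partner A, the 12.6 kcal/mol of electronic energy to distort partner B and the electronic interaction energy of -13.7 kcal/mol between them add up to the barrier of 25.4 kcal/mol in electronic energy above the separated molecules at B3LYP-D3(BJ)/def2-SVP in the gas phase. Last comes the climb itself, where the calculation gives a 26.8 kcal/mol barrier above the separated molecules, in electronic energy at PBE0-D3(BJ)/def2-TZVP//B3LYP-D3(BJ)/def2-SVP in the gas phase. The blind forecast of 22.0 kcal/mol for the barrier in electronic energy above the separated molecules at PBE0-D3(BJ)/def2-TZVP//B3LYP-D3(BJ)/def2-SVP in the gas phase came out 4.8 kcal/mol too low.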